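The groups at the reacting atoms can be read straight off the reaction as drawn: `C[CH:9]=[C:2]=O.Fc1cc(F)cc([CH:7]=[O:8])c1>>C[C@H:9]1[C:2](=O)[O:8][C@@H:7]1c1cc(F)cc(F)c1`. The step drawn here, read from left to right, is a [2+2] cycloaddition of a ketene with a carbonyl compound to a beta-lactone.

On the ketene `C[CH:9]=[C:2]=O`, C9 carries a methyl group and one hydrogen, and it is doubly bonded to C2. C2 carries no substituent beyond its terminal oxygen, to which it is also doubly bonded; C9, C2 and that oxygen thus form a chain with two adjacent double bonds. In the aldehyde `[O:8]=[CH:7]c1cc(F)cc(F)c1`, C7 carries one hydrogen and a benzene ring, and it is doubly bonded to O8, which carries nothing further. The two fluorine atoms stand on that ring, at the two meta positions counted from the ring carbon joined to C7. Neither fluorine sits on a reacting atom, and the ring carbon joined to C7 and the two ortho carbons beside it carry none. Of the four reacting atoms, C9 and C7 therefore carry the substituents, a methyl group on the one and the fluorinated ring on the other, while C2 and O8 carry none.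

Two bonds form, and both run between the two molecules. C9-C7 is a new bond, joining the methyl-bearing carbon of the ketene to the aldehyde carbon. C2-O8 is a new bond, joining the central carbon of the ketene to the aldehyde oxygen. Each molecule thus contributes two adjacent atoms. C9-C2 drops to a single bond, and C7-O8 drops to a single bond; neither of them breaks, and both remain in the product as ring bonds. The terminal oxygen on C2 stays doubly bonded to it, and C2 becomes the carbonyl carbon of a cyclic ester.

In the product `C[C@H:9]1[C:2](=O)[O:8][C@@H:7]1c1cc(F)cc(F)c1`, a ring of four atoms runs through C9, C2, O8 and C7 and back to C9. C9 keeps its methyl group and its hydrogen, and C7 keeps its hydrogen and the fluorinated ring. The two substituents thus stand on neighbouring ring atoms, linked by the new bond C9-C7. Both C9 and C7 are stereocentres in the product as drawn, each with its configuration specified.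

Energies are electronic, at B3LYP-D3(BJ)/def2-SVP in the gas phase, counted from the complex of the two partners; how far a bond has come means the share made of its change in Wiberg bond order between the path's two ends. 21.9 kcal/mol up to the saddle point, -24.6 kcal/mol from end to end of the path. At the saddle point C9-C7 measures 2.55 Å (bond order 0.24) and C2-O8 measures 1.64 Å (bond order 0.57). On the mean the two forming bonds have come 40% of their way at the saddle point; the 342 steps of its class computed alike show a median of 34%, eight of ten between 29% and 41%: this step lies at the upper edge of that span, within a point of its end. These steps split at their median reaction energy, -30.7 kcal/mol: the more downhill half has its saddle points at a median of 32%, the other half at 36%: 4 points apart, the more downhill half the less far along, but step by step the tie is weak (a correlation of +0.33 between reaction energy and progress; under +0.50): in this class the two halves do not part clearly; this step is of the less downhill half. Three classes computed alike, in the order of their median reaction energies, each with that median and with the median of how far the bonds have come at its saddle points: a 1,3-dipolar cycloaddition of a nitrile imine to an alkene, 273 steps: -56.0 kcal/mol, 23%; this step's class, 342 steps: -30.7 kcal/mol, 34%; a [2+2] cycloreversion of a beta-lactam to an alkene and an isocyanate, 34 steps: +13.8 kcal/mol, 66%. On a next step of this step's class allow for 7 points to either side of the class's median: eight of ten or more of its steps lie within that.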